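The bonds to work through in `c1(-c2ccc(C)cc2)[c:1]c(n[nH]1)N(C(=O)c1cnc(cc1)Cl)C[CH:3]=[CH2:4]>>c12[c:1](c([nH]n1)-c1ccc(C)cc1)[CH2:4][CH:3]CN2C(c1ccc(nc1)Cl)=O` are C4-C1 and C4-C3. C4-C1 forms, C4-C3 falls to a single bond, and the drawing shows no bond broken outright. As drawn, the step is a closure of a six-membered ring by an aryl radical onto an allyl group.

C1 is the radical carbon. It bears no hydrogen and sits in a five-membered ring with two adjacent nitrogens. One ring neighbour of C1 carries a para-methylphenyl group. The other carries the nitrogen that bears the allyl group and a carbonyl group with a chloropyridine ring on it. C4 is the methylene end of the allyl group, and C3 is the carbon next to it. In the product, C3 is the radical carbon.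

What are the two bonds like on either side of the step? For C4-C3, the calculation finds C4-C3 measuring 1.32 Å at the path's reactant end and a C4-C3 distance of 1.49 Å at the product end. The new bond comes in with a C4-C1 distance of 1.50 Å at the product end.

And at the transition state itself, how close are C1 and C4, and how far has C4-C3 stretched? The optimised structure has a C4-C1 separation of 2.36 Å in the transition state and a C4-C3 distance of 1.34 Å in the transition structure.

How high is the climb, and where does the step come out? One note on the energies: the scale is gas-phase electronic energy, from the starting minimum. The energies and geometries were obtained with OrbMol v2 (a neural network potential). The climb comes out as a barrier of 3.0 kcal/mol. For the whole step, the computation returns a -45.0 kcal/mol reaction energy, between the path's two minima. A single starting conformer lies behind the barrier. The potential mimics ωB97M-V/def2-TZVPD.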